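The forecaster could see the drawn structures of the reactants and the product, together with the bonds that change, and it could see no number from the calculation. The reaction as drawn is `c1c(NC2=C(Cl)C(N(C2=O)[c:4]2ccc(S(=O)(N)=O)[cH:8][cH:9]2)=O)cccc1OC.[CH3:2]>>ClC1C(=O)N([C:4]2C=CC(S(N)(=O)=O)=[CH:8][C@@H:9]2[CH3:2])C(C=1Nc1cc(ccc1)OC)=O`. Here the carbon of the methyl radical, C2, bonds to the ring carbon C9, and the new bond is C9-C2. C9 stands between C4, which bears the imide nitrogen, and C8. In the product C9 carries the methyl group, and C4-C9 and C9-C8 each drop to a single bond. As drawn, the step is an addition of a small carbon radical to a carbon of a six-membered aromatic ring.

The forecaster reasoned that attack at C9 would cost the ring bearing the sulfonamide group its aromatic character. It expected only modest stabilisation of the unpaired electron from the imide nitrogen, because that lone pair should be tied up with two carbonyl groups. It expected slight stabilisation from the sulfonyl group, and it thought a more electron-poor ring would suit the mildly nucleophilic methyl radical. These effects should lower the electronic barrier a little relative to plain benzene. The forecaster reasoned that bringing two separate species together would cost translational and rotational entropy, partly offset by new low-frequency modes and, it mistakenly thought, by zero-point changes, which in fact add to the free-energy cost. It expected that cost to come on top of the electronic barrier. The forecaster expected a clearly exothermic addition, with much of the gain offset by the lost aromatic character. It reasoned that the transition state should be early to moderately early, and that the forming bond should remain long, well beyond the length expected in the product.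

The scale is gas-phase free energy (low modes after Grimme, 298 K, 1 atm), from the isolated molecules. The source of both geometries and energies is the neural network potential OrbMol v2.

The addition of the methyl radical to C9 has an 18.5 kcal/mol barrier. The blind guess of 18.0 kcal/mol for the barrier came out 0.5 kcal/mol too low. For the step as a whole the calculation yields a reaction energy of -4.8 kcal/mol, between the separated, relaxed molecules of both sides. The path started from one starting conformer.

Now the geometry around the attacked carbon. The aromatic ring of the reactant has C4-C9 of length 1.39 Å at the reactant end of the path, with a C9-C8 separation of 1.38 Å at the path's reactant end. The adduct carries C4-C9 at 1.50 Å at the product end of the path, with a C9-C8 length of 1.50 Å in the path's last minimum, and the new bond appears with C9-C2 of length 1.54 Å at the end of the path. The structure between these two has C4-C9 at 1.41 Å at the saddle, with C9-C8 measuring 1.41 Å in the transition structure. The new bond appears there with C9-C2 measuring 2.18 Å at the saddle. The forecast of 2.30 Å for C9-C2 turned out 0.12 Å too long. The potential was fitted to ωB97M-V/def2-TZVPD. A fit to DFT on related steps raised the energy of the separated reactants by four tenths of a kcal/mol.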